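Take the carbons that react and read what sits on them in `[H]/N=[C:8](/N)[C:5](=C)[CH:1]=[O:7]>>[H]/N=[C:8](/N)[O:7][CH:1]=[C:5]=C`. Its class: steps of two public data sets, computed anew, in which bonds between the same elements form, break and change their order in the same pattern.

What do you see on the reactant side? C8 is the carbon of an amidine group: it carries a doubly bonded nitrogen with its hydrogen and an amino group, and its remaining bond runs to C5. C5 is an alkene carbon, joined by its double bond to a methylene end, and its other single bond goes to C1. C1 is the carbon of an aldehyde group, with one hydrogen on it and a double bond to O7. The amidine group and the aldehyde group therefore both stand on C5, and the methylene end stands there as well.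

Which atoms take part? You need four: C8, C5, C1 and O7. Both nitrogen atoms stay as they are drawn, and no hydrogen changes its place.

What has to happen to those four? C8-C5 breaks and C8-O7 forms, so the amidine carbon leaves C5 and attaches to the aldehyde oxygen. In the same step, C1-O7 drops to a single bond and C5-C1 rises to a double bond. At the saddle point, the reacting atoms form a ring of four atoms.

And what is new in the product? It is an allene: C5 now has double bonds to both C1 and the methylene end. O7 is now a single-bonded link between C1 and C8, and C8 bears this oxygen in place of its old carbon neighbour.

The geometries come from B3LYP-D3(BJ)/def2-SVP; the barriers, electronic energies in the gas phase, count from the minimum at the reactant end of the path. Between M06-2X/def2-TZVP and ωB97M-V/def2-TZVP this step's barrier moves by -1.0 kcal/mol: from 85.6 kcal/mol to 84.6 kcal/mol. For that change the class's median is -0.4 kcal/mol over 241 steps computed alike; eight of ten lie between -1.3 kcal/mol and +0.7 kcal/mol; this step lies inside that span. The class's median move, -0.4 kcal/mol, is small: what counts on a next step of this class computed alike is the allowance: the barrier at M06-2X/def2-TZVP with the median added came within 1.1 kcal/mol of the barrier at ωB97M-V/def2-TZVP in eight of ten or more of these steps. For this step the sum is 85.2 kcal/mol and the barrier at ωB97M-V/def2-TZVP 84.6 kcal/mol: 0.6 kcal/mol apart, within the allowance; taken as it is, the barrier at M06-2X/def2-TZVP misses that at ωB97M-V/def2-TZVP by 1.0 kcal/mol; this step is one of the 241 steps counted.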